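Start from the drawing: `C[C:2](C)=[C:3]=O.CC(C)[CH:8]=[C:9]=O>>CC(C)[C@@H:8]1[C:3](=O)[C:2](C)(C)[C:9]1=O`. The step drawn here, read from left to right, is a [2+2] cycloaddition of two ketenes to a cyclobutane-1,3-dione. In `C[C:2](C)=[C:3]=O`, C2 carries two methyl groups and no hydrogen; it is double-bonded to C3, the carbonyl carbon of that ketene, which has nothing on it beyond C2 and its oxygen. In `CC(C)[CH:8]=[C:9]=O`, C8 carries one hydrogen and one isopropyl group; it is double-bonded to C9, the carbonyl carbon of this ketene, which has nothing on it beyond C8 and its oxygen. The pairing runs crosswise: C2-C9 forms between the methyl-bearing carbon of one ketene and the carbonyl carbon of the other, and C3-C8 forms between the remaining carbonyl carbon and the carbon with the isopropyl group. C2-C3 drops to a single bond, and C8-C9 drops to a single bond. In the product `CC(C)[CH:8]1[C:3](=O)[C:2](C)(C)[C:9]1=O`, the four carbons C2, C3, C8 and C9 make up a four-membered ring, with the carbonyl carbons C3 and C9 standing between C2 and C8. The zero of every barrier is the separated molecules; the geometries are those optimised in the gas phase, and a solvent model enters by single-point energies on them; the level is B3LYP-D3(BJ)/def2-SVP throughout, and the kind of energy is electronic. In the gas phase this step's barrier is 11.8 kcal/mol; in a conductor-like polarizable continuum model of toluene it is 9.3 kcal/mol, a shift of -2.5 kcal/mol with the change of medium. With 51 steps of this class counted, the same change of medium shifts the barrier by -2.5 kcal/mol in the median, and by -3.5 kcal/mol to -1.7 kcal/mol in eight of ten; this step, itself counted, lies within that span. When a further step of the class is taken up, the class's rule gives that step's barrier in the conductor-like model of toluene as the one in the gas phase less 2.5 kcal/mol; the margin that goes with the estimate is 1.0 kcal/mol, the farthest that the span runs from its median; the margin is on the shift alone, not on how true the continuum model is. For the step at hand, 11.8 kcal/mol less 2.5 kcal/mol gives 9.3 kcal/mol, the very value computed in the conductor-like model of toluene, to the tenth; had nothing been taken off, 2.5 kcal/mol would lie between the two.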